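`[CH3:7][OH:4].CCOC(=O)C(C)(C)[CH:1]=[O:2]`

The bonds to be made are H7-C1 and H4-O2, and those to be broken are H7-C7 and O4-H4, in the reaction `[CH3:7][OH:4].CCOC(=O)C(C)(C)[CH:1]=[O:2]>>[CH2:7]=[O:4].CCOC(=O)C(C)(C)[CH2:1][OH:2]`. As drawn, from left to right, this step is an uncatalysed transfer of two hydrogens from an alcohol to a carbonyl group. The alcohol is methanol, whose carbon C7 carries H7 and two further hydrogens and whose oxygen O4 carries H4. The carbonyl partner is an aldehyde: C1 carries one hydrogen, is double-bonded to O2 and is joined to a carbon that bears two methyl groups and an ethyl ester group. H7 passes from C7 to C1, and H4 passes from O4 to O2. Stripped of both, C7 and O4 remain as formaldehyde, and C7-O4 rises to a double bond. C1-O2 drops to a single bond. O2 now carries the former H4 as a hydroxyl group, and C1 carries two hydrogens, the former H7 among them, in a hydroxymethyl group on the carbon with the two methyl groups and the ester group. Nothing was optimised in a solvent model: the gas-phase geometries are kept, and the energy in such a model is computed on them as they are; barriers are heights above the separated molecules; all barriers rest on electronic energies from B3LYP-D3(BJ)/def2-SVP. In a conductor-like polarizable continuum model of acetonitrile this step's barrier is 22.5 kcal/mol; in the SMD (solvation model based on density) continuum model of acetonitrile it is 21.7 kcal/mol, a shift of -0.8 kcal/mol with the change of model. Looking at all 249 counted steps of this class, the median shift of the barrier is -0.8 kcal/mol; eight of ten lie between -1.0 kcal/mol and -0.5 kcal/mol; this step is one of the counted; it lies within that span. Where a further step of this class comes in, take 0.8 kcal/mol off the value in the conductor-like model of acetonitrile, and the result estimates that step's barrier in the SMD model of acetonitrile, in most cases within 0.3 kcal/mol, the farthest that the span runs from its median; the margin takes up the spread of the shift: how near a continuum model comes to a real solvent is another matter. For the step at hand, 22.5 kcal/mol less 0.8 kcal/mol gives 21.7 kcal/mol, the very value computed in the SMD model of acetonitrile, to the tenth; with nothing taken off the gap would be 0.8 kcal/mol.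

How often such an estimate holds was counted on some computed cases of the class; for further cases it may hold less often.

On the same geometries the more reliable ωB97M-V/def2-TZVP puts this step's gas-phase barrier 8.7 kcal/mol higher than B3LYP-D3(BJ)/def2-SVP does.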